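The reactants `C/[CH:3]=[CH:9]\[CH:5](N)[O:2]O` and `C/[CH:3]=[CH:9]\[CH:5](N)[O:2]C` share one skeleton. C5 carries an amino group and O2, C5 is joined to C9, and C9 is double-bonded to C3, which carries a methyl group. In the step `C/[CH:3]=[CH:9]\[CH:5](N)[O:2]O>>C[CH:3]([O:2]O)/[CH:9]=[CH:5]/N`, and likewise in `C[O:2][CH:5](N)/[CH:9]=[CH:3]\C>>C[O:2][CH:3](C)/[CH:9]=[CH:5]/N`, O2 moves from C5 to C3. C3-O2 forms and C5-O2 breaks, while C9-C3 drops to a single bond and C5-C9 rises to a double bond. The reacting atoms form a ring of four atoms at the transition state.

One thing separates the two members: the group on O2, hydroxy in one and methyl in the other. This group sits directly on O2, the atom at which one bond forms and another breaks. What does the change do to the barrier? What happens to the two carbon-oxygen distances at the transition state, and to the charges on the reacting atoms?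

The barrier comes first, and for the energies, the level is ωB97M-V/def2-TZVP//B3LYP-D3(BJ)/def2-SVP in the gas phase and the energies are given in electronic energy, unless something else is named; a barrier is counted from the minimum at the reactant end of the path. In the calculation, from the methyl member to the hydroxy member the barrier in electronic energy above the minimum at the reactant end of the path at ωB97M-V/def2-TZVP//B3LYP-D3(BJ)/def2-SVP in the gas phase goes down by 7.1 kcal/mol, from 55.9 kcal/mol to 48.8 kcal/mol.

For the transition states, the charges are IAO charges and the bond orders are of Wiberg's kind, in the IAO basis, at B3LYP-D3(BJ)/def2-SVP. How long is the new bond C3-O2 at each of them? C3-O2 at the transition state of the methyl member, 2.29 Å, is longer than that bond at the transition state of the hydroxy member, 2.23 Å.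

The question then passes to C5-O2, the other bond at the changed oxygen. C5-O2 at the transition state of the methyl member, 2.32 Å, is longer than that bond at the transition state of the hydroxy member, 2.27 Å.

Which bond has come further within each member? At the transition state of the hydroxy member, C3-O2 is less advanced than C5-O2, and at the transition state of the methyl member, C3-O2 is less advanced than C5-O2. And where on the path do the two saddle points stand? The transition state is central in both members.

What charge does the moving oxygen carry? The charge on O2 at the transition state of the hydroxy member, -0.43 e, is more positive than that at the transition state of the methyl member, -0.63 e. At the two carbons between which it travels, the charge on C5 at the transition state of the methyl member, 0.11 e, is more positive than that at the transition state of the hydroxy member, 0.08 e, and the charge on C3 at the transition state of the hydroxy member, 0.00 e, is more negative than that at the transition state of the methyl member, 0.03 e.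

Where does the step end? The reaction energy in electronic energy between the minima at the two ends of the path at ωB97M-V/def2-TZVP//B3LYP-D3(BJ)/def2-SVP in the gas phase for the methyl member, -0.5 kcal/mol, and that for the hydroxy member, 0.4 kcal/mol, are about the same.

Does the C3-O2 distance at the transition state go along with the barrier in this pair?

In this pair the lower barrier in electronic energy above the minimum at the reactant end of the path at ωB97M-V/def2-TZVP//B3LYP-D3(BJ)/def2-SVP in the gas phase goes with the shorter C3-O2 distance at the transition state.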